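The question: how high is the barrier of the step `CC(=O)O/[CH:8]=[CH:3]\[CH2:6][O:7][C:2](C(F)(F)F)=[NH:4]>>CC(=O)O[C@H:8]([CH:3]=[CH2:6])[NH:4][C:2](C(F)(F)F)=[O:7]`, and what reaction energy does the step reach?

In the drawn reactant, C8 carries an acetoxy group and is double-bonded to C3. C6 is a methylene carbon joined to C3 and O7. C2 bears the trifluoromethyl group and is joined to O7 and N4.

The step drawn here, read from left to right, is a [3,3]-sigmatropic rearrangement of an allylic imidate to an amide (the Overman type).

N4-C8 forms and O7-C6 breaks. C2-O7 and C6-C3 each rise to a double bond, while N4-C2 and C3-C8 each drop to a single bond. At the transition state the reacting atoms form a ring of six atoms, a chair.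

The forecaster reasoned that the trifluoromethyl group on C2 would make N4 less nucleophilic and would raise the barrier a little. The forecaster judged that the acetoxy group on C8 would have to take a pseudo-axial position in the chair at some cost. That group should also donate into positive character developing at C8. The forecaster expected these two effects of the acetoxy group to balance roughly.

For the overall change, the forecaster reasoned that trading the imidate for the amide would be strongly favourable because the carbonyl group would be much stronger than the imine group. It expected the terminal alkene to be only slightly less stable than the internal enol ester. It also expected the carbon bearing two heteroatoms to add stabilization. The forecaster concluded that the reaction would be clearly downhill by a moderate amount.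

Now to the energies: unless the sentence names something else, read every energy as electronic energy at ωB97M-V/def2-TZVP on geometries from B3LYP-D3(BJ)/def2-SVP in the gas phase and every barrier as measured from the reactant at its lowest located minimum. The calculation finds a 34.1 kcal/mol barrier in electronic energy above the reactant at its lowest located minimum at ωB97M-V/def2-TZVP//B3LYP-D3(BJ)/def2-SVP in the gas phase.

The blind forecast of 27.0 kcal/mol for the barrier in electronic energy above the reactant at its lowest located minimum at ωB97M-V/def2-TZVP//B3LYP-D3(BJ)/def2-SVP in the gas phase lies 7.1 kcal/mol under the calculated value.

Several levels can be set beside one another: keeping the structures of the saddle point and of the minima on both sides as B3LYP-D3(BJ)/def2-SVP gave them, the barrier in electronic energy above the reactant at its lowest located minimum in the gas phase is 28.3 kcal/mol at B3LYP-D3(BJ)/def2-SVP, 32.8 kcal/mol at B3LYP/6-31G(d), 34.8 kcal/mol at M06-2X/6-311+G(d,p), 33.3 kcal/mol at PBE0-D3(BJ)/def2-TZVP and 34.1 kcal/mol at ωB97M-V/def2-TZVP.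

In electronic energy in the gas phase, the change from B3LYP-D3(BJ)/def2-SVP to B3LYP/6-31G(d)//B3LYP-D3(BJ)/def2-SVP raises the barrier, counted from the reactant at its lowest located minimum, by 4.5 kcal/mol.

In electronic energy in the gas phase, the change from B3LYP-D3(BJ)/def2-SVP to M06-2X/6-311+G(d,p)//B3LYP-D3(BJ)/def2-SVP raises the barrier, counted from the reactant at its lowest located minimum, by 6.5 kcal/mol.

In electronic energy in the gas phase, the change from B3LYP-D3(BJ)/def2-SVP to PBE0-D3(BJ)/def2-TZVP//B3LYP-D3(BJ)/def2-SVP raises the barrier, counted from the reactant at its lowest located minimum, by 5.0 kcal/mol.

The step ends at a reaction energy of -25.1 kcal/mol in electronic energy between the minima at the two ends of the path at ωB97M-V/def2-TZVP//B3LYP-D3(BJ)/def2-SVP in the gas phase.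

The path also has a reaction energy of -24.7 kcal/mol in electronic energy between the minima at the two ends of the path at B3LYP-D3(BJ)/def2-SVP in the gas phase.

The two species show a reaction energy of -17.1 kcal/mol in electronic energy between the reactant and the product, each at its lowest located minimum at ωB97M-V/def2-TZVP//B3LYP-D3(BJ)/def2-SVP in the gas phase.

The blind forecast of -17.0 kcal/mol for the reaction energy in electronic energy between the reactant and the product, each at its lowest located minimum at ωB97M-V/def2-TZVP//B3LYP-D3(BJ)/def2-SVP in the gas phase lies 0.1 kcal/mol over the calculated value and counts as a hit.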